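`CC(=O)[CH:6]=[N+:9]=[N-:7].C[C:8]([N+](=O)[O-])=[CH2:3]`

The ring in which the bonds change holds five reacting atoms at the saddle point, C6, N9, N7, C3 and C8, and they come from the two molecules of this reaction: `CC(=O)[CH:6]=[N+:9]=[N-:7].C[C:8]([N+](=O)[O-])=[CH2:3]>>CC(=O)[C@H:6]1[N:9]=[N:7][CH2:3][C@@:8]1(C)[N+](=O)[O-]`. The chain of C6, N9 and N7 belongs to `CC(=O)[CH:6]=[N+:9]=[N-:7]`. C6 carries one hydrogen and an acetyl group, and a double bond joins it to N9. N9 bears a formal positive charge, and a second double bond joins it to the terminal N7, which bears a formal negative charge. The other molecule, `[CH2:3]=[C:8](C)[N+](=O)[O-]`, contributes two ring atoms: the methylene end C3 and the carbon C8, which carries a methyl group and the nitro group. A double bond joins these two carbons. Each end of the three-atom chain meets one carbon of that double bond: C6 meets C8, and N7 meets C3. The product is `CC(=O)[C@H:6]1[N:9]=[N:7][CH2:3][C@@:8]1(C)[N+](=O)[O-]`, a ring of five atoms as drawn, in which C6 is bonded to N9 and C8, and N7 is bonded to N9 and C3. C6-C8 forms and N7-C3 forms in the same step. C6-N9 drops to a single bond, and C8-C3 drops to a single bond. N9-N7 is drawn as a double bond on both sides of the arrow, and the formal charges on N9 and N7 are absent from the product. C6 keeps its hydrogen and its acetyl group, C8 keeps its methyl and nitro groups, and the product is drawn with both of these carbons as stereocentres. The acetyl and nitro groups hold no bond that changes. In the transition state between these structures, the acetyl carbonyl group is s-trans to the reacting C6-N9 double bond. How high is the barrier to this ring closure?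

No structure was relaxed in a solvent: each number there rests on single points at the gas-phase geometries and is set against the gas phase; energies are electronic, at B3LYP-D3(BJ)/def2-SVP, the barrier counted from the complex of the two partners; 0.5 kcal/mol or less counts as about the same. The calculation finds a barrier of 22.4 kcal/mol in the gas phase for this step. The conductor-like model lowers the barrier by 1.1 kcal/mol in acetonitrile and lowers it by 0.5 kcal/mol in toluene: the second counts as about the same as in the gas phase. SMD lowers the barrier by 2.0 kcal/mol in acetonitrile and lowers it by 1.0 kcal/mol in toluene. For acetonitrile SMD leaves the barrier 0.9 kcal/mol below the conductor-like model's, the larger of the two gaps between the models. Charges are IAO charges. The labelled atoms are the diazo carbon C6, the nitrogens N9 and N7, the methylene carbon C3 and the nitro-bearing carbon C8, and at them C6-C8 and N7-C3 form while C6-N9 and C8-C3 drop to single bonds. At the transition state the labelled atoms bear 0.28 e less charge, signs aside, than at the reactant end of the path. Take 100 steps computed alike whose labelled atoms bear over 0.10 e less charge, signs aside, at the transition state: acetonitrile in the conductor-like model lowers the barrier in 31 of them, leaves it about the same in 35 and raises it in 34; this step is among the 31 with the lower barrier; in SMD acetonitrile lowers this step's barrier.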